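Exam question: which bonds change, and between which named atoms, in the reaction `[BH3-:5][NH3+:6].c1ccc(/[N:7]=[CH:8]/c2ccco2)cc1>>[BH2:5][NH2:6].c1ccc([NH:7][CH2:8]c2ccco2)cc1`?

As drawn, from left to right, this step is a transfer of two hydrogens from an amine borane to an imine.

As drawn, N7 of the imine bears a phenyl ring, a six-membered ring of carbons. C8 bears one hydrogen and a furan ring, a five-membered ring with one oxygen, and that ring is joined to C8 through the ring carbon next to its oxygen. A double bond links N7 and C8, and each ring stands directly on its atom, with no other atom between. The amine borane holds no carbon at all: boron B5 is joined to nitrogen N6, and each of the two carries three hydrogens. B5 has a formal negative charge and N6 a formal positive charge. Of those six hydrogens, two take part: H5 on B5 and H6 on N6. The remaining four stay in place, two on B5 and two on N6.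

H6-N6 breaks and H6-N7 forms, which takes H6 from N6 to N7. B5-H5 breaks and H5-C8 forms, which takes H5 from B5 to C8. C8-N7 drops to a single bond. The phenyl and furan rings keep all their bonds as drawn.

New in the secondary amine `c1ccc([NH:7][CH2:8]c2ccco2)cc1` are a hydrogen on N7 and a second hydrogen on C8, which is now a methylene carbon. In `[BH2:5][NH2:6]`, B5 and N6 remain joined, each with two hydrogens and neither with a formal charge.

B3LYP-D3(BJ)/def2-SVP, gas phase, for energies, geometries and harmonic frequencies alike; in this class two molecules meet at the saddle point, and both barriers count from the separated molecules.

Added here is the change in zero-point energy, the energy that a molecule's vibrations keep even at absolute zero.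

In electronic energy 5.8 kcal/mol, with zero-point energy 4.1 kcal/mol: this reaction's correction comes to -1.7 kcal/mol.

Four in five of 49 counted reactions of the class show a correction from -1.9 kcal/mol to -0.8 kcal/mol, median -1.3 kcal/mol.

For a further reaction of the class: its electronic barrier less 1.3 kcal/mol, margin 0.6 kcal/mol: enough in at least four of five counted reactions.

For this reaction the median correction gives 4.5 kcal/mol, the computed barrier 4.1 kcal/mol: a gap of 0.4 kcal/mol, inside the margin.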